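`COC(=O)[C:4]#[N+:5][N-:1]C.C1[CH:6]=[CH:2]1`

Which bonds have to be made and broken among the labelled atoms C4, N5, N1, C2 and C6 in `COC(=O)[C:4]#[N+:5][N-:1]C.C1[CH:6]=[CH:2]1>>COC(=O)[C:4]1=[N:5][N:1](C)[C@@H:2]2C[C@H:6]12`? As drawn, from left to right, this step is a 1,3-dipolar cycloaddition of a nitrile imine to an alkene. Two bonds form, C4-C6 and N1-C2. Does anything break outright? No bond between these atoms does. C6-C2 drops to a single bond, and C4-N5, triple as drawn in the nitrile imine, becomes a double bond.

Now the molecules, one at a time. The nitrile imine is `C[N-:1][N+:5]#[C:4]C(=O)OC`, and its three reacting atoms run in a chain: C4, N5, N1. C4 carries a methyl ester group and is triple-bonded to N5. N5 bears the formal positive charge and has no substituent of its own. N1 bears the formal negative charge and a methyl group. And the alkene? It is `[CH:2]1=[CH:6]C1`, cyclopropene: a ring of three carbons, made of the double bond C6-C2 and a methylene carbon. C6 and C2 each carry one hydrogen and are joined to that methylene carbon.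

What is new in the product, `COC(=O)[C:4]1=[N:5][N:1](C)[C@@H:2]2C[C@H:6]12`? It has a five-membered ring of C4, N5, N1, C2 and C6, and this ring shares C2 and C6 with the three-membered ring, which stays in place. C4 keeps its ester group, N1 keeps its methyl group, C2 and C6 keep one hydrogen each, and the formal charges are gone.

Geometries from B3LYP-D3(BJ)/def2-SVP; on them electronic energies in the gas phase, barriers from the complex of the two partners. At B3LYP-D3(BJ)/def2-SVP the saddle point lies 1.3 kcal/mol below the separated molecules and above the complex to which they first bind, 4.8 kcal/mol below them: the barriers here count from that complex. One caution: in a basis of this size each partner borrows the other's basis functions once the two are close, which lowers the complex and the transition state by a few kcal/mol against the separated molecules (basis-set superposition). This step's barrier is 3.5 kcal/mol at B3LYP-D3(BJ)/def2-SVP and 5.7 kcal/mol at ωB97M-V/def2-TZVP: it moves by +2.2 kcal/mol. Its class, 285 steps computed alike, has a median of +1.8 kcal/mol for that change, with eight of ten from +0.5 kcal/mol to +3.1 kcal/mol: this step lies inside that span. Add the class's median to a barrier at B3LYP-D3(BJ)/def2-SVP: in eight of ten or more of these steps the sum lay within 1.3 kcal/mol of the barrier at ωB97M-V/def2-TZVP; on a next step of the class allow for as much. For this step too the sum came within the allowance: 5.3 kcal/mol, 0.4 kcal/mol from its barrier at ωB97M-V/def2-TZVP; with nothing added the two barriers lie 2.2 kcal/mol apart; this step is one of the 285 steps counted.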